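How close can someone come to the barrier and the transition state of this step from the structures alone?

Start with what the forecaster had in front of it. It saw the structures, the bonds that change, the level and the medium, and it saw no number of the calculation. The step as drawn is `C/[N:4]=[N+:7](\C)[N-:9]C(=O)C(F)(F)F.CS[C:2]#[C:1]C>>CS[C:2]1=[C:1](C)[N:4](C)[N:7](C)[N:9]1C(=O)C(F)(F)F`. As drawn, from left to right, this step is a 1,3-dipolar cycloaddition of an azimine to an alkyne. Partner A is `C/[N:4]=[N+:7](\C)[N-:9]C(=O)C(F)(F)F`, which bears N4, N7 and N9, and partner B is `C[C:1]#[C:2]SC`, which bears C1 and C2.

Read the drawing slowly. Partner A is a chain of three nitrogens with N7 in the middle, and N7 carries the formal positive charge. N9 carries the formal negative charge and the trifluoroacetyl group. N4 and N7 each bear a methyl group. In partner B, C2 bears the methylthio group and C1 bears a methyl group. Two bonds form, N4-C1 and N9-C2, and a ring of five atoms closes. N4-N7 is drawn double on the left and single on the right. C1-C2 is drawn triple on the left and double on the right.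

The forecaster reasoned that N9 should be the nucleophilic end of the dipole and that the trifluoroacetyl group should temper it. It thought of N4 as the electrophilic end. The forecaster argued that the methylthio group on C2 should make C1 the electron-rich carbon. It reasoned that C2 could tolerate developing positive character. The forecaster concluded that N4-C1 should be considerably shorter than N9-C2 at the transition state. It guessed a length for each of the two. For the barrier, the forecaster reasoned that the acyl group should stabilise the dipole and that the alkyne should be a relatively poor dipolarophile. It also thought that a polarized thioalkyne should be reactive. It guessed a figure for the barrier above the complex from those considerations. The forecaster pictured a transition state central along the path.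

Now to the calculation. Unless the sentence names something else, read every energy as electronic energy with zero-point energy at ωB97M-V/def2-TZVP on geometries from B3LYP-D3(BJ)/def2-SVP in the gas phase and every barrier as measured from the complex of the two partners. The path has a single stage, and its saddle point carries a single imaginary frequency of 323i cm-1. The calculation arrives at a barrier that comes to 21.4 kcal/mol above the complex of the two partners, in electronic energy with zero-point energy at ωB97M-V/def2-TZVP//B3LYP-D3(BJ)/def2-SVP in the gas phase. The blind forecast of 18.0 kcal/mol for the barrier in electronic energy with zero-point energy above the complex of the two partners at ωB97M-V/def2-TZVP//B3LYP-D3(BJ)/def2-SVP in the gas phase lies 3.4 kcal/mol under the calculated value. For the whole step it gives a reaction energy of -46.6 kcal/mol between the minima at the two ends of the path, in electronic energy with zero-point energy at ωB97M-V/def2-TZVP//B3LYP-D3(BJ)/def2-SVP in the gas phase. Between the partners themselves, the gap from the HOMO of partner B to the LUMO of partner A at B3LYP-D3(BJ)/def2-SVP, 3.5 eV, is smaller than the gap from the HOMO of partner A to the LUMO of partner B at B3LYP-D3(BJ)/def2-SVP, 7.2 eV.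

Turn next to the geometry of the saddle point. The optimised structure has an N4-C1 distance of 2.04 Å at the transition state. The forecast of 2.20 Å for N4-C1 is 0.16 Å longer than the calculated value. The other new bond shows an N9-C2 distance of 2.37 Å. The forecast of 2.60 Å for N9-C2 is 0.23 Å longer than the calculated value. The ring closes with an N4-C1 distance of 1.39 Å at the product end of the path and an N9-C2 distance of 1.46 Å. Of the stretching of the two forming bonds in the imaginary mode, N4-C1 makes up 67%.

That leaves the look of the transition state, and for this we need bond orders. The charges are IAO charges and the bond orders are of Wiberg's kind, in the IAO basis, at B3LYP-D3(BJ)/def2-SVP. The two new bonds show N4-C1 with a bond order of 0.39 at the transition state and N9-C2 with a bond order of 0.22. Inside the partners, the structure has C1-C2 with a bond order of 2.29, N4-N7 with a bond order of 1.32 and N7-N9 with a bond order of 1.22. How far have the new bonds come? N4-C1 has made 33% of its change in bond order, and N9-C2 has made 23% of its change in bond order. On average the two forming bonds stand at 28% of their change in bond order, with a synchronicity of 0.82 at the transition state. The blind forecast that the transition state would be central does not hold: this is an early transition state.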